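Two bonds have to break and one has to form in `C[S@+:6]([CH2-:1])[CH2:9][CH2:3]c1ccccc1F>>C[S:6][CH3:1].Fc1ccccc1[CH:3]=[CH2:9]`. H3 leaves C3 and ends up on C1, so H3-C1 forms and H3-C3 breaks. C1 is the methylene carbon with the formal negative charge, and it sits on S6, the sulfur with the formal positive charge. S6 also bears a methyl group and C9. C9-S6 breaks, which sets the sulfide free, and C3-C9 rises to a double bond in the alkene. C3 carries the fluorinated benzene ring, with fluorine on the ring carbon next to the point of attachment. In the reactant, C1, S6, C9, C3 and H3 stand in one connected chain.

As drawn, from left to right, this step is an alpha',beta elimination of a free sulfonium ylide over five centres, the ylide carbon taking the beta hydrogen, giving an alkene and a sulfide.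

How high is the saddle point between these two sides? The saddle point and the minima on both sides were optimised at B3LYP-D3(BJ)/def2-SVP in the gas phase, and every other level here is a single point on those structures. Unless something else is named, an energy here is an electronic energy at B3LYP-D3(BJ)/def2-SVP in the gas phase, and a barrier is counted from the reactant at its lowest located minimum. Starting from `[CH2-][S@@+](C)CCc1ccccc1F`, the calculation arrives at an 8.9 kcal/mol barrier in electronic energy above the reactant at its lowest located minimum at B3LYP-D3(BJ)/def2-SVP in the gas phase.

What separates the two ends of the step, with `CSC` and `C=Cc1ccccc1F` apart from each other? For that question, the computed answer is a reaction energy in electronic energy between the separate, relaxed molecules of the two sides at B3LYP-D3(BJ)/def2-SVP in the gas phase that comes to -33.2 kcal/mol.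

Two further levels remain, and each raises the same two questions. What barrier stands on these structures at the next level? Here the calculation yields a 9.7 kcal/mol barrier in electronic energy above the reactant at its lowest located minimum at B3LYP/6-31G(d)//B3LYP-D3(BJ)/def2-SVP in the gas phase. Going from B3LYP-D3(BJ)/def2-SVP to B3LYP/6-31G(d)//B3LYP-D3(BJ)/def2-SVP, in electronic energy in the gas phase, moves the barrier, counted from the reactant at its lowest located minimum, by 0.8 kcal/mol, which counts as about the same.

And the two ends of the step at that level? For them there is a reaction energy in electronic energy between the separate, relaxed molecules of the two sides at B3LYP/6-31G(d)//B3LYP-D3(BJ)/def2-SVP in the gas phase that comes to -43.3 kcal/mol.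

The remaining level has its own name for the functional and its own basis set. What barrier does it give for the transfer of H3 and the loss of the sulfide? Its single points yield a 12.0 kcal/mol barrier in electronic energy above the reactant at its lowest located minimum at ωB97X-D/6-311+G(d,p)//B3LYP-D3(BJ)/def2-SVP in the gas phase. Going from B3LYP-D3(BJ)/def2-SVP to ωB97X-D/6-311+G(d,p)//B3LYP-D3(BJ)/def2-SVP, in electronic energy in the gas phase, raises the barrier, counted from the reactant at its lowest located minimum, by 3.1 kcal/mol.

What is left open is the energy between the two sides once more. The last single points give a reaction energy in electronic energy between the separate, relaxed molecules of the two sides at ωB97X-D/6-311+G(d,p)//B3LYP-D3(BJ)/def2-SVP in the gas phase that comes to -34.7 kcal/mol.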